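What happens to the atoms in `C[Si](C)(C)[C:1]#[N+:8][O-:3].C[C:7]#[CH:5]>>C[Si](C)(C)[c:1]1[n:8][o:3][c:7](C)[cH:5]1`, and what carries over to a further step of its class?

C1-C5 and O3-C7 are the two bonds to make, and the drawing has no bond that breaks outright. The step drawn here, read from left to right, is a 1,3-dipolar cycloaddition of a nitrile oxide to an alkyne.

On the left stand two molecules. The nitrile oxide `C[Si](C)(C)[C:1]#[N+:8][O-:3]` is a chain of three atoms: C1 is triply bonded to N8, N8 bears a formal positive charge, and O3, singly bonded to N8, bears a formal negative charge. C1 also carries a trimethylsilyl group, attached through its silicon. The alkyne `[CH:5]#[C:7]C` is propyne: C5 is its terminal carbon and bears a hydrogen, C7 is its inner carbon and bears a methyl group, and a triple bond joins the two. On the right stands one molecule, the isoxazole `C[c:7]1[cH:5][c:1]([Si](C)(C)C)[n:8][o:3]1`, whose ring has five atoms, in the sequence C1, N8, O3, C7, C5. The pairing is specific: C1, the silyl-bearing carbon, is joined to C5, the hydrogen-bearing carbon, and O3 is joined to C7, the methyl-bearing carbon. C1-N8 and C5-C7 are drawn triple on the left and are ring bonds on the right. The product carries no formal charges.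

Each reaction energy is taken between the separate, relaxed molecules of the two sides; the geometries come from B3LYP-D3(BJ)/def2-SVP and stay the same at both levels; the energies are electronic, in the gas phase. From B3LYP-D3(BJ)/def2-SVP to B3LYP-D3(BJ)/def2-TZVP this step's reaction energy goes from -67.5 kcal/mol to -61.8 kcal/mol: the reaction energy shifts by +5.7 kcal/mol. For this class (231 counted steps), the same change of level shifts the reaction energy by +6.5 kcal/mol in the median, by +5.4 kcal/mol to +7.7 kcal/mol in eight of ten; among those counted, this step lies inside that span. As to a further step of the class, the class's rule gives its reaction energy at B3LYP-D3(BJ)/def2-TZVP as the one at B3LYP-D3(BJ)/def2-SVP plus 6.5 kcal/mol, give or take 1.2 kcal/mol, that span's farthest reach from its median; what the margin covers is the shift's spread among the counted steps, not the error of either level. Worked on this step, -67.5 kcal/mol plus 6.5 kcal/mol makes -61.0 kcal/mol; the calculation at B3LYP-D3(BJ)/def2-TZVP has -61.8 kcal/mol, a gap of 0.8 kcal/mol, inside the margin.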